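Note to self, read the drawing before anything else: `C/[N:7]=[N+:8](\C)[N-:1]C(=O)C(F)(F)F.O=[N+]([O-])[CH:2]=[CH2:5]>>C[N:7]1[N:8](C)[N:1](C(=O)C(F)(F)F)[C@H:2]([N+](=O)[O-])[CH2:5]1`. Two molecules stand on the left. In `C/[N:7]=[N+:8](\C)[N-:1]C(=O)C(F)(F)F` the three nitrogens make a chain, N7, N8, N1. N7 at one end carries a methyl group and a double bond to N8. N8 in the middle carries the second methyl group and a formal positive charge. N1 at the other end carries a formal negative charge and the trifluoroacetyl group. In `[CH2:5]=[CH:2][N+](=O)[O-]`, nitroethene, C2 carries the nitro group and one hydrogen, and C5 is the methylene end of the double bond.

The step drawn here, read from left to right, is a 1,3-dipolar cycloaddition of an azimine to an alkene.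

The right side is one molecule, `C[N:7]1[CH2:5][C@@H:2]([N+](=O)[O-])[N:1](C(=O)C(F)(F)F)[N:8]1C`, a five-membered ring made of N7, N8, N1, C2 and C5. Two bonds form. N7-C5 is a new bond from the methyl-bearing end nitrogen to the methylene end. N1-C2 is a new bond from the nitrogen with the trifluoroacetyl group to the carbon with the nitro group. N7-N8 drops to a single bond, and C5-C2 drops to a single bond. The formal charges on N8 and N1 are gone on the product side: N7, N8 and N1 are all neutral as drawn. C2 is a stereocentre in the product, drawn as one configuration. The transition state of this step is the exo one, with nitro as the reference group.

For both reaction energies the reactant side's energy is taken off the product side's: a difference between the separate, relaxed molecules of the two sides; the class is one in which two molecules become one; the geometries, the harmonic frequencies and the energies all come from one level, B3LYP-D3(BJ)/def2-SVP in the gas phase; each species counts as an ideal gas at 1 atm, 298.15 K. The correction of this step is +19.1 kcal/mol: its reaction energy is -44.4 kcal/mol in electronic energy and -25.3 kcal/mol in free energy. Two molecules end as one, so free motion has turned into vibration: the entropy term alone comes to +15.9 kcal/mol; the rest of the correction, +3.2 kcal/mol, is zero-point energy and thermal enthalpy. Over all 22,021 computed steps in which two molecules become one, whatever their class, none larger than 28 non-hydrogen atoms, around a median of +18.1 kcal/mol, four in five of the corrections lie from +16.1 kcal/mol to +19.7 kcal/mol; without a class to go by, the estimate is the electronic reaction energy plus 18.1 kcal/mol, give or take 2.0 kcal/mol. That count is mostly of cycloadditions, though, and a whole class of any kind can lie outside its margin, often at about 15 kcal/mol. Among 232 counted steps of this class the median correction is +19.0 kcal/mol; +17.4 kcal/mol to +19.8 kcal/mol holds four in five; the step told here stands inside that range. The class's rule gives a further step's reaction energy in free energy as its electronic reaction energy plus 19.0 kcal/mol, give or take 1.6 kcal/mol, that range's farthest reach from its median; a margin here is on the correction alone, not on the reaction energy's own accuracy. On this step, by the count of molecules alone, -44.4 kcal/mol plus 18.1 kcal/mol gives -26.3 kcal/mol, 1.0 kcal/mol from the computed -25.3 kcal/mol: inside the count's margin of 2.0 kcal/mol. By the class's rule the estimate is -44.4 kcal/mol plus 19.0 kcal/mol, or -25.4 kcal/mol: a gap of 0.1 kcal/mol to the computed -25.3 kcal/mol, inside that rule's margin of 1.6 kcal/mol; of the two the class's rule lands nearer.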